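`F[C:6]1=[CH:5][CH:8]=[CH:1][C@H:2]1[SiH3:7]>>F[C:6]1([SiH3:7])[CH:5]=[CH:8][CH:1]=[CH:2]1`

`CC(C)[C:6]1=[CH:5][CH:8]=[CH:1][C@@H:2]1[SiH3:7]>>CC(C)[C:6]1([SiH3:7])[CH:5]=[CH:8][CH:1]=[CH:2]1`

Taken from left to right as drawn, the one reaction is a [1,5]-sigmatropic shift of a silyl group around a cyclopentadiene ring and so is the other.

The fluoro member and the isopropyl member both have a five-membered carbon ring on each side, and that ring carries one silyl group. On the left-hand side the silyl silicon, Si7, stands on C2; on the right-hand side it stands on C6, the ring neighbour of C2. Reading across, Si7-C6 forms and Si7-C2 breaks. In the ring, C2-C1 and C5-C8 each rise to a double bond, while C6-C5 and C8-C1 each drop to a single bond. The one group that differs is the group on C6: a fluorine atom in the fluoro member, an isopropyl group in the isopropyl member. On the left-hand side that group stands on C6, a ring carbon with a double bond to C5. On the right-hand side it stands on the same carbon, which now also holds Si7. In both members, then, the changed group sits directly on an atom whose bonds change.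

For both members the reaction energy is taken between the reactant and the product, each at its lowest located minimum, right-hand side less left-hand side; the four numbers rest on the structures optimised at B3LYP-D3(BJ)/def2-SVP; neither the kind of energy nor the medium changes: each number is an electronic reaction energy in the gas phase; a difference of 1.0 kcal/mol or less is too close to call; above that, the lower reaction energy is the more negative or less positive one.

The fluoro member has a reaction energy of 8.9 kcal/mol at M06-2X/def2-TZVP, the isopropyl member one of 3.5 kcal/mol: a difference of 5.4 kcal/mol, and the isopropyl member lies lower.

Taken at ωB97M-V/def2-TZVP, the reaction energy is 8.4 kcal/mol in the fluoro member's case and 3.3 kcal/mol in the isopropyl member's; the difference comes to 5.1 kcal/mol, and the lower value belongs to the isopropyl member.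

The difference, the isopropyl member's reaction energy less the fluoro member's, is what a formal exchange would cost or give: the isopropyl member's reaction forwards together with the fluoro member's backwards.

On going from M06-2X/def2-TZVP to ωB97M-V/def2-TZVP the reaction energy of the fluoro member shifts by -0.5 kcal/mol, the one of the isopropyl member by -0.2 kcal/mol; the difference between the two changes by 0.3 kcal/mol, from -5.4 kcal/mol to -5.1 kcal/mol.

From 107 reactions of this class 132 pairs were formed and counted: signs aside, the median is 0.4 kcal/mol for a reaction energy's shift and 0.3 kcal/mol for a difference's change, and 0.6 kcal/mol bounds the change in eight pairs out of ten; ranking is possible at M06-2X/def2-TZVP for 114 pairs: at ωB97M-V/def2-TZVP the ranking comes out the same in 111, opposite in none, too close to call in 3; this pair was itself counted.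

If the pair is a new one of this class, the difference at M06-2X/def2-TZVP serves as the estimate at ωB97M-V/def2-TZVP, to within 0.6 kcal/mol eight times out of ten; the lower member stays the lower in 111 of 114 pairs that can be ranked; single reaction energies are shifted more, but less than twice as much: 0.4 kcal/mol against 0.3 kcal/mol in the median; agreement between the two settings is counted; the accuracy of either level is a separate matter.

Held against that rule, this pair's difference changes by 0.3 kcal/mol, within the rule's 0.6 kcal/mol; and the isopropyl member keeps the lower reaction energy from M06-2X/def2-TZVP to ωB97M-V/def2-TZVP.

How often such an estimate holds was counted on some computed cases of the class; for further cases it may hold less often.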